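As drawn, the reaction is `[nH:4]1c2cc(c(N(C)C3CCCCC3)cc2nc([c:3]1=[O:1])C)Nc1nc(-c2ccccc2)cs1.C[OH:7]>>C1CC(N(c2cc3nc(C)[c:3]([OH:1])[n:4]c3cc2Nc2nc(-c3ccccc3)cs2)C)CCC1.C[OH:7]`. The substrate consists of two fused six-membered rings, a benzene ring and a ring with two nitrogens, and this second ring bears a methyl group. The benzene ring carries an amino nitrogen with methyl and cyclohexyl groups and, on the next carbon, an amino bridge to a thiazole ring with a phenyl group. In the reactants, N4 bears H4, C3 bears O1 as a carbonyl group, and O7 of methanol bears H7. In the products, O1 bears the former H7 and O7 bears the former H4. O1-H7 and H4-O7 form, N4-H4 and H7-O7 break, and C3-O1 becomes single. The change drawn is a proton shift from a nitrogen to the oxygen of the carbonyl group beside it, with methanol carrying the proton.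

The forecaster had the drawings, the bonds that change, the method and the questions, and no number. The forecaster reasoned that methanol would bridge the ring amide, accepting one proton at O7 while donating the other to O1. It argued that the two shifts should be concerted, with no ion pair as an intermediate. The forecaster reasoned that the barrier would reflect the cost of compressing the contacts of a cyclic adduct and moving both protons. A bridged shift was expected to be easier than a direct four-centred one. The forecaster judged the amino and thiazolylamino substituents remote and expected them to change little. For the geometry, the two charge-separated extremes were expected to be of similar energy. The transition state should therefore be nearly synchronous, with each proton at a stretched distance from O7. The forecaster thought the nitrogen-bound proton the more acidic one. H4 should therefore stand slightly further toward O7, and H4-O7 should be a little shorter than H7-O7.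

The energies and coordinates were obtained with OrbMol v2 (a neural network potential). The potential aims to copy ωB97M-V/def2-TZVPD. Each electronic energy includes a correction from a small network taught on related steps at the potential's target DFT level. Gas-phase electronic energy is meant, counted from the two partners' complex. This step has an energy change of 3.9 kcal/mol, from one end of the path to the other, with the products still together as one complex. The climb to the saddle point comes out as a barrier of 16.8 kcal/mol. The blind guess of 16.0 kcal/mol for the barrier came out 0.8 kcal/mol too low. The start is one located arrangement of the partners, in one conformer, which need not be the lowest.

Wiberg bond orders were taken from GFN2-xTB. The breaking bonds appear with N4-H4 of length 1.02 Å at the path's start and an H7-O7 distance of 0.97 Å at the reactant end. The forming bonds appear with O1-H7 at 0.99 Å at the path's end and an H4-O7 distance of 0.98 Å at the product end of the path. The carbonyl group shows C3-O1 with a bond order of 1.35 in the transition structure. Around H4 the calculation places N4-H4 with a bond order of 0.41 and H4-O7 with a bond order of 0.46. Around H7 stand O1-H7 with a bond order of 0.38 and H7-O7 with a bond order of 0.46. The distances around H4 in the optimised structure are an N4-H4 distance of 1.30 Å at the saddle and an H4-O7 distance of 1.20 Å in the transition structure. The forecast of 1.21 Å for H4-O7 was 0.01 Å too long. O1-H7 at the saddle, 1.25 Å, is longer than H4-O7, 1.20 Å. The remaining bond at O7 shows H7-O7 measuring 1.18 Å at the saddle point. The forecast of 1.24 Å for H7-O7 proved 0.06 Å too long. Electronic energies include no zero-point energy, and a hydrogen moves in this step.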